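`C[C:2](C)=[S+:8][O-:6].CC[C:1](C(=O)OC)=[CH2:3]>>CC[C@:1]1(C(=O)OC)[O:6][S:8][C:2](C)(C)[CH2:3]1`

`C[C:2](C)=[S+:8][O-:6].COC(=O)[C:1](OC(C)=O)=[CH2:3]>>COC(=O)[C@@:1]1(OC(C)=O)[O:6][S:8][C:2](C)(C)[CH2:3]1`

As drawn, from left to right, either reaction is a 1,3-dipolar cycloaddition of a sulfine (a thiocarbonyl oxide) to an alkene.

The sulfine is the same molecule in both reactions: C2 carries two methyl groups and is double-bonded to S8, which bears a formal positive charge and is joined to O6, which bears a formal negative charge. The alkene in both has a terminal methylene carbon, C3, double-bonded to C1, and C1 carries a methoxycarbonyl group. Two bonds form, and the drawing marks none as breaking: C2-C3 joins the sulfine carbon to the methylene end of the alkene, and O6-C1 joins the sulfine oxygen to the substituted alkene carbon. In the same step, C2-S8 drops to a single bond and C3-C1 drops to a single bond, and the product drawing carries no formal charge on S8 or O6. One group is changed between the two reactions, and it stands on C1, an atom that gains a bond: the ethyl member has an ethyl group there, attached through carbon, and the acetoxy member has an acetoxy group, attached through its ester oxygen. Each product is a saturated five-membered ring made up of C1, O6, S8, C2 and C3, with two methyl groups on C2 and a methylene at C3. C1 bears the methoxycarbonyl group and the ethyl group in the ethyl member's product, or the methoxycarbonyl group and the acetoxy group in the acetoxy member's product.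

Electronic energy and the level B3LYP-D3(BJ)/def2-SVP apply to every barrier here; a gap is called only where it is larger than 1.0 kcal/mol; the zero of both barriers is the separated molecules; the geometries come from the gas phase for both media. The ethyl member's barrier stands at 7.1 kcal/mol and the acetoxy member's at 7.7 kcal/mol in the gas phase, a gap of 0.6 kcal/mol: too close to call. In a conductor-like polarizable continuum model of acetonitrile the barrier is 9.4 kcal/mol for the ethyl member and 10.7 kcal/mol for the acetoxy member: the ethyl member has the lower barrier, by 1.3 kcal/mol. Set against the gas phase, the conductor-like model of acetonitrile moves the ethyl member's barrier by +2.3 kcal/mol and the acetoxy member's by +3.0 kcal/mol; the acetoxy member's barrier less the ethyl member's makes a gap of +0.6 kcal/mol before the change and of +1.3 kcal/mol after, a move of 0.7 kcal/mol. Among 436 counted pairs that 356 reactions of the class form, by size, the median move is 2.2 kcal/mol for a barrier and 0.7 kcal/mol for a gap, and eight gaps of ten move by 1.1 kcal/mol or less; 297 of the pairs have a gap that is called in the gas phase: in the conductor-like model of acetonitrile the order is kept in 252 of these, turned round in none and too close to call in 45; the count takes in this pair too. With a further pair of the class in view, take the gap in the gas phase as the estimate of the gap in the conductor-like model of acetonitrile, usually to within 1.1 kcal/mol; a barrier by itself moves by 2.2 kcal/mol in the median, at least twice as far as a gap (0.7 kcal/mol); how true the continuum model is lies outside these numbers. This pair's gap moves by 0.7 kcal/mol, within the allowance of 1.1 kcal/mol; in the gas phase the two are too close to call; in the conductor-like model of acetonitrile the ethyl member has the lower barrier.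

How often such an estimate holds was counted on some computed cases of the class; for further cases it may hold less often.

The members are compared by their exo transition states, and the endo ones are left out. Oxidised sulfur needs a larger basis than def2-SVP. B3LYP-D3(BJ)/def2-SVP puts the gas-phase barriers too low: on the same geometries ωB97M-V/def2-TZVP gives 18.5 kcal/mol for the ethyl member and 20.6 kcal/mol for the acetoxy member. By those values the ethyl member has the lower barrier.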